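The forecaster could see the drawn structures and the bonds that change; it could see no number from the calculation. What, then, do the drawings offer? The step is drawn as `C[S@:8](=[O:3])[C@:9]1(C#N)CCC[CH2:1]1>>C[S:8][OH:3].N#C[C:9]1=[CH:1]CCC1`. As drawn, from left to right, this step is a sulfoxide syn elimination.

Read from the left, S8 carries O3, a methyl group and the ring carbon C9. C9 also bears the cyano group, and its neighbour C1 in the five-membered carbon ring holds H1. On the right, H1-O3 has formed, H1-C1 and C9-S8 have broken, S8-O3 has dropped to a single bond, and C1-C9 has risen to a double bond. That much is drawing. How hard the change is, and what the saddle point looks like, the drawing leaves open.

The forecaster reasoned that the cyano group would be conjugated with the new double bond and would lower the product energy. It reasoned that the bond from C9 to S8 should be long and weak at a fully substituted carbon. It thought the five-membered ring should hold H1 within reach of O3. The forecaster concluded that these features should bring the barrier below that of an unactivated sulfoxide. The forecaster pictured H1 roughly midway between C1 and O3, slightly closer to the oxygen. It reasoned that the stretching carbon-sulfur bond would pull the hydrogen transfer along. It concluded that the transition state should be central.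

Each of these claims needs its own check, and the geometry comes first. Where does the hydrogen stand at the saddle point? The path starts with H1-C1 measuring 1.10 Å at the reactant end of the path and reaches H1-C1 measuring 1.30 Å at the transition state. The forecast of 1.35 Å for H1-C1 is 0.05 Å longer than the calculated value and counts as a hit. On the oxygen side, the path ends with H1-O3 measuring 0.98 Å at the product end of the path, and the saddle point has H1-O3 measuring 1.30 Å at the transition state. The forecast of 1.25 Å for H1-O3 is 0.05 Å shorter than the calculated value and counts as a hit. Next is the carbon-sulfur bond, which the path takes from C9-S8 measuring 1.93 Å at the reactant end of the path to C9-S8 measuring 2.54 Å at the transition state.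

Distances alone do not say how far each bond has come, so the terms must be fixed: the charges are IAO charges and the bond orders are of Wiberg's kind, in the IAO basis, at B3LYP-D3(BJ)/def2-SVP. The optimised saddle point carries a bond order of 0.39 for H1-O3 at the transition state, a bond order of 0.50 for H1-C1 and a bond order of 0.32 for C9-S8. Beside these stands a bond order of 1.28 for C1-C9. As shares of the full change, H1-O3 has made 45% of its change in bond order, and H1-C1 has made 47% of its change in bond order. For the remaining bond, C9-S8 has made 59% of its change in bond order. Do the two bonds to H1 move apart along the way? Along the path H1-C1 and H1-O3 change together, and H1-C1 and H1-O3 are about equally far along at the transition state. How many stages are there? The path runs in one stage. The three forming and breaking bonds have made 50% of their change in bond order on average at the transition state. The blind forecast that the transition state would be central holds: the saddle point is central.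

What happens at the sulfinyl unit itself? For sulfur the calculation runs from S8 with a charge of 1.03 e at the reactant end of the path to S8 with a charge of 0.63 e at the transition state. For oxygen it runs from O3 with a charge of -0.85 e at the reactant end of the path to O3 with a charge of -0.67 e at the transition state.

What remains is the cost, and that needs a convention: unless the sentence names something else, read every energy as electronic energy at ωB97M-V/def2-TZVP on geometries from B3LYP-D3(BJ)/def2-SVP in the gas phase and every barrier as measured from the minimum at the reactant end of the path. Across the whole step the calculation sets an 8.5 kcal/mol reaction energy in electronic energy between the minima at the two ends of the path at ωB97M-V/def2-TZVP//B3LYP-D3(BJ)/def2-SVP in the gas phase. The climb to the saddle point comes out as a barrier of 31.5 kcal/mol in electronic energy above the minimum at the reactant end of the path at ωB97M-V/def2-TZVP//B3LYP-D3(BJ)/def2-SVP in the gas phase. The blind forecast of 24.0 kcal/mol for the barrier in electronic energy above the minimum at the reactant end of the path at ωB97M-V/def2-TZVP//B3LYP-D3(BJ)/def2-SVP in the gas phase lies 7.5 kcal/mol under the calculated value.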